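`CC(C)O[C:7]#[C:1][CH2:6][O:4][CH:3]=[CH2:5]`

You have to make C5-C7 and break O4-C6 in this reaction: `CC(C)O[C:7]#[C:1][CH2:6][O:4][CH:3]=[CH2:5]>>CC(C)O[C:7]([CH2:5][CH:3]=[O:4])=[C:1]=[CH2:6]`. The step drawn here, read from left to right, is a propargyl Claisen-type [3,3]-sigmatropic rearrangement to an allene. What is the molecule on the left? It is an ether with two groups on O4: a vinyl group made of C3 and C5, and a propargyl chain that starts at the methylene carbon C6. C5 is the terminal methylene of the vinyl group, and C3 carries one hydrogen. C6 is bound to C1, and C1 is joined by a triple bond to C7. What sits on C7? An isopropoxy group, bound through its oxygen. And on the right? The product is an allene with an aldehyde on its side chain. The three allene carbons are C7, C1 and C6, with C6 as the terminal methylene. C7 carries the isopropoxy group and the methylene carbon C5, and C5 is bound to C3, the aldehyde carbon. O4 is the aldehyde oxygen, bound to C3 alone. Which other bonds change in the drawing? C3-O4 rises to a double bond, and C5-C3 drops to a single bond. C6-C1 rises to a double bond. C1-C7, a triple bond on the left, is a double bond on the right. Electronic energies in the gas phase are used throughout; by reaction energy is meant the difference between the reactant and the product, each at its lowest located minimum; the two levels differ in how the energy is computed, not in the structures: the geometries are those of B3LYP-D3(BJ)/def2-SVP. The reaction energy of this step is -23.1 kcal/mol at M06-2X/def2-TZVP, -27.2 kcal/mol at ωB97M-V/def2-TZVP; the shift is -4.1 kcal/mol. For this class (197 counted steps), the shift has a median of -3.1 kcal/mol, eight of ten from -3.8 kcal/mol to -2.7 kcal/mol; among those counted, this step lies under that span. For a further step of this class, the reaction energy at ωB97M-V/def2-TZVP is estimated as the one at M06-2X/def2-TZVP less 3.1 kcal/mol, give or take 0.7 kcal/mol, that span's farthest reach from its median; it is the shift's spread that the margin measures: how near either level comes to the true value is another matter. Applied to this step, the rule turns -23.1 kcal/mol into -26.2 kcal/mol (less 3.1 kcal/mol), where ωB97M-V/def2-TZVP gives -27.2 kcal/mol, 1.0 kcal/mol away, outside the margin.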